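`C/[N:4]=[N+:9](\C)[N-:7]C(=O)C(F)(F)F.FC(F)[C:1]#[CH:6]`

The bonds to make are N4-C1 and N7-C6, in the step drawn as `C/[N:4]=[N+:9](\C)[N-:7]C(=O)C(F)(F)F.FC(F)[C:1]#[CH:6]>>C[N:4]1[N:9](C)[N:7](C(=O)C(F)(F)F)[CH:6]=[C:1]1C(F)F`. As drawn, from left to right, this step is a 1,3-dipolar cycloaddition of an azimine to an alkyne. Read the left side along the chain of three nitrogens. N4 carries a methyl group and is double-bonded to N9. N9 carries the second methyl group and the formal plus charge. N7 carries the formal minus charge and the trifluoroacetyl group. On the alkyne, C1 carries the difluoromethyl group and C6 carries the hydrogen. The two ends of the nitrogen chain reach across to the two alkyne carbons, and N4, N9, N7, C6 and C1 end up in a ring of five atoms. Nothing is broken outright as drawn. N4-N9 drops to a single bond, and C1-C6 goes from a triple bond to a double bond.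

A chemist planning this reaction has a few plain questions. How high is the barrier on the way to that ring? Is that height one fixed number, or does it move with the way the energy is worked out? What happens to it when a solvent is modelled around the molecules? And where does the step end?

A number needs a stated basis, and here barriers are counted from the separated molecules; unless something else is named they are given in electronic energy, in the gas phase, at ωB97M-V/def2-TZVP//B3LYP-D3(BJ)/def2-SVP. On that basis the calculation arrives at a barrier of 9.2 kcal/mol in electronic energy above the separated molecules at ωB97M-V/def2-TZVP//B3LYP-D3(BJ)/def2-SVP in the gas phase.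

The same saddle point can be priced in other ways, with the structures left untouched. Side by side, the barrier in electronic energy above the separated molecules in the gas phase, always with the saddle point and the minima on both sides as optimised at B3LYP-D3(BJ)/def2-SVP, comes to 2.7 kcal/mol at B3LYP-D3(BJ)/def2-SVP, 10.7 kcal/mol at B3LYP/6-31G(d), 7.7 kcal/mol at M06-2X/6-311+G(d,p), 10.7 kcal/mol at M06-2X/def2-TZVP and 9.2 kcal/mol at ωB97M-V/def2-TZVP.

Each of these can be set against the level that produced the geometries. Taking the smaller basis first, going from B3LYP-D3(BJ)/def2-SVP to B3LYP/6-31G(d)//B3LYP-D3(BJ)/def2-SVP, in electronic energy in the gas phase, raises the barrier, counted from the separated molecules, by 8.0 kcal/mol (this shift includes the effect of dropping the dispersion correction). On the next comparison, going from B3LYP-D3(BJ)/def2-SVP to M06-2X/6-311+G(d,p)//B3LYP-D3(BJ)/def2-SVP, in electronic energy in the gas phase, raises the barrier, counted from the separated molecules, by 5.0 kcal/mol. For the third one, going from B3LYP-D3(BJ)/def2-SVP to M06-2X/def2-TZVP//B3LYP-D3(BJ)/def2-SVP, in electronic energy in the gas phase, raises the barrier, counted from the separated molecules, by 8.0 kcal/mol.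

Now for the solvent, where two solvents each come with two continuum models. For the polar one, going from the gas phase to a conductor-like polarizable continuum model of acetonitrile at B3LYP-D3(BJ)/def2-SVP, in electronic energy, raises the barrier, counted from the separated molecules, by 6.3 kcal/mol. With its second model, going from the gas phase to the SMD (solvation model based on density) continuum model of acetonitrile at B3LYP-D3(BJ)/def2-SVP, in electronic energy, raises the barrier, counted from the separated molecules, by 4.9 kcal/mol. Turning to the other solvent, going from the gas phase to a conductor-like polarizable continuum model of toluene at B3LYP-D3(BJ)/def2-SVP, in electronic energy, raises the barrier, counted from the separated molecules, by 3.5 kcal/mol. In its second model, going from the gas phase to the SMD (solvation model based on density) continuum model of toluene at B3LYP-D3(BJ)/def2-SVP, in electronic energy, raises the barrier, counted from the separated molecules, by 1.3 kcal/mol.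

That leaves the end of the path, the closed ring. The step has a -51.7 kcal/mol reaction energy in electronic energy between the minima at the two ends of the path at ωB97M-V/def2-TZVP//B3LYP-D3(BJ)/def2-SVP in the gas phase. The path shows a -51.5 kcal/mol reaction energy in electronic energy between the minima at the two ends of the path at B3LYP-D3(BJ)/def2-SVP in the gas phase.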